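The drawing shows a four-membered lactam with a methyl group on each of its two saturated ring carbons: `C[C@@H:9]1[C:6](=O)[NH:2][C@H:1]1C>>[H]/[N:2]=[CH:1]\C.C[CH:9]=[C:6]=O`. The steps of its class are taken from two public data sets and computed anew: those in which the same pattern of bonds between the same elements forms, breaks and changes in order.

Walk round the ring. N2 carries one hydrogen and is bonded to the carbonyl carbon C6 on one side and to C1 on the other. C6 has its oxygen and bears no hydrogen. C9, next to the carbonyl, carries a methyl group and one hydrogen. C1, next to the nitrogen, also carries a methyl group and one hydrogen, and the bond between C1 and C9 closes the four-membered ring. So every ring atom is a reacting atom, and the only things attached to the ring are two methyl groups, the carbonyl oxygen and three hydrogens. C1 and C9 are both drawn as stereocentres, and neither stays one in the products.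

Two ring bonds break in this step: C1-C9, the carbon-carbon bond between the two methyl-bearing atoms, and N2-C6, the amide bond. At the saddle point the reacting atoms form a ring of four atoms. The lactam comes apart into two molecules. C1-N2 rises to a double bond, which gives the imine `[H]/[N:2]=[CH:1]\C`, with C1 bearing its methyl group and hydrogen and N2 its hydrogen. C9-C6 rises to a double bond, which gives the methylketene `C[CH:9]=[C:6]=O`, in which C6 now has double bonds to both C9 and its oxygen.

Geometries from B3LYP-D3(BJ)/def2-SVP; on them electronic energies in the gas phase, barriers from the minimum at the reactant end of the path. The barrier of this step: 64.0 kcal/mol at B3LYP/def2-SVP; 63.3 kcal/mol at B3LYP-D3(BJ)/def2-SVP; the move, -0.7 kcal/mol. In its class, 85 steps computed alike, the same change comes to -0.5 kcal/mol in the median and to between -0.8 kcal/mol and +0.1 kcal/mol in eight of ten: this step lies inside that span. A small median move, -0.5 kcal/mol: what counts on a next step of this class computed alike is the allowance, 0.6 kcal/mol around the barrier at B3LYP/def2-SVP with the median added: it held in eight of ten or more of these steps. For this step the sum is 63.5 kcal/mol and the barrier at B3LYP-D3(BJ)/def2-SVP 63.3 kcal/mol: 0.2 kcal/mol apart, within the allowance; without the median added the miss is 0.7 kcal/mol; this step is one of the 85 steps counted.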